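In `c1n[c:4](C2OCCO2)[n:7][n:5][cH:2]1.CO[C:1]#[CH:3]>>CO[c:1]1[cH:2]cn[c:4](C2OCCO2)[cH:3]1.[N:7]#[N:5]` the bonds to make are C2-C1 and C4-C3, and the bonds to break are C2-N5 and N7-C4.

As drawn, from left to right, this step is a Diels-Alder reaction of a triazine or pyridazine with an alkyne in which dinitrogen leaves in the same kinetic step. From the saddle point the path followed at this level leads down to the aromatic ring and dinitrogen; at the bicyclic adduct's geometry, far below the saddle point, it crosses a nearly flat shelf, falling only a little, without stopping at a minimum: on this path cycloaddition and loss of dinitrogen are one step.

What are the two molecules on the left? The first, `[cH:2]1cn[c:4](C2OCCO2)[n:7][n:5]1`, is a triazine: a six-membered ring of three carbon atoms and three nitrogen atoms, among them the adjacent pair N5 and N7. The second, `C#COC`, is an alkyne with a methoxy group at one end.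

What stands at the reacting atoms? In the triazine, C4 carries a dioxolane ring, attached through the ring's carbon that bears both oxygens, and C2 carries a hydrogen. In the alkyne, C1 carries the methoxy group and C3 a hydrogen.

What are the molecules on the right? The larger one, `COc1ccnc(C2OCCO2)c1`, is a pyridine with the methoxy group and the dioxolane ring as substituents. The other, `N#N`, is dinitrogen.

Which end of the alkyne meets which ring carbon? C2-C1 joins the methoxy-bearing carbon to the ring carbon with the hydrogen. C4-C3 joins the alkyne's hydrogen-bearing carbon to the ring carbon with the dioxolane.

What leaves the ring? With C2-N5 and N7-C4 gone, N5 and N7 stand apart as dinitrogen, and N5-N7, a ring bond of the triazine, is its triple bond. C1 and C3 stand in the new ring where N5 and N7 stood, and C1-C3, the triple bond of the alkyne, is a ring bond of the pyridine.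

A single level serves throughout, B3LYP-D3(BJ)/def2-SVP in the gas phase, for geometries and harmonic frequencies too; a reaction energy here is the product side's energy less the reactant side's, taken between the separate, relaxed molecules of the two sides; throughout this class two molecules become two others; each species counts as an ideal gas at 1 atm, 298.15 K. This step's reaction energy is -110.0 kcal/mol in electronic energy and -105.2 kcal/mol in free energy: a correction of +4.8 kcal/mol. Of this correction +1.4 kcal/mol is zero-point energy and thermal enthalpy and +3.4 kcal/mol the entropy term. Whatever the class, over 2,071 computed steps in which two molecules become two others, the largest with 23 non-hydrogen atoms, the median of the corrections is +1.9 kcal/mol and four in five fall between +0.1 kcal/mol and +3.7 kcal/mol; for a similar step of a class not counted here: add 1.9 kcal/mol to its electronic reaction energy; margin 1.8 kcal/mol. A step run backwards has the opposite correction, though, so that estimate holds only for steps like those counted. Within the class, over 156 counted steps, the correction has its median at +3.9 kcal/mol; +2.1 kcal/mol to +4.9 kcal/mol holds four of five; this step lies inside that range. On a further step of the class the estimate of the reaction energy in free energy is its electronic reaction energy plus 3.9 kcal/mol, give or take 1.8 kcal/mol (how far that range reaches from its median); neither margin says how accurate a reaction energy is at this level: each measures the spread of the correction. Worked on this step, the rule by the count of molecules gives -108.1 kcal/mol; computed: -105.2 kcal/mol; 2.9 kcal/mol apart, outside the count's margin of 1.8 kcal/mol. By the class's median, -110.0 kcal/mol plus 3.9 kcal/mol, the estimate for this step is -106.1 kcal/mol: a gap of 0.9 kcal/mol to the computed -105.2 kcal/mol, inside the class's margin of 1.8 kcal/mol; the nearer estimate is the class's.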